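Which bonds change when these two ketenes join, and what do I allow for on the barrier of a next step like it?

Start with what stands on the atoms as drawn. In `CC=[C:4]=[O:7]`, C4 is the carbon in the middle of the two cumulated double bonds: it is double-bonded to O7 on one side and, on the other, to an unlabelled carbon that carries a methyl group and a hydrogen. In `C[C:5](Cl)=[C:2]=O`, C5 carries a methyl group and a chlorine atom and is double-bonded to C2. C2 is that ketene's middle carbon, and it is also double-bonded to an unlabelled oxygen. Neither C4 nor C2 carries a substituent of its own. The reaction as a whole is `CC=[C:4]=[O:7].C[C:5](Cl)=[C:2]=O>>C/C=[C:4]1\[O:7][C:2](=O)[C@@:5]1(C)Cl`. As drawn, from left to right, this step is a [2+2] cycloaddition of two ketenes to a 4-alkylidene beta-lactone (the diketene type).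

Now follow the labelled atoms. Two bonds form, and each links one ketene to the other. C5-C4 forms between the substituted end of the chlorine-bearing ketene and the middle carbon of the other ketene. C2-O7 forms between the middle carbon of the chlorine-bearing ketene and the oxygen of the other ketene. Meanwhile, C5-C2 drops to a single bond, and C4-O7 drops to a single bond.

What is new in the product `C/C=[C:4]1\[O:7][C:2](=O)[C@@:5]1(C)Cl` is a four-membered ring of three carbons and one oxygen. C5 now bears C4, C2, its methyl group and its chlorine atom, and as drawn it is a stereocentre. C4 keeps its double bond to the unlabelled carbon, outside the ring, and C2 keeps its double bond to the unlabelled oxygen.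

Counted from the separated molecules: electronic energies, gas phase, geometries from B3LYP-D3(BJ)/def2-SVP throughout. Between M06-2X/def2-TZVP and ωB97M-V/def2-TZVP this step's barrier moves by -0.5 kcal/mol: from 18.2 kcal/mol to 17.7 kcal/mol. The class's own record, 266 steps computed alike: a median move of -0.9 kcal/mol, eight of ten from -1.8 kcal/mol to -0.3 kcal/mol: this step lies inside that span. The barrier at M06-2X/def2-TZVP with the class's median added came within 0.9 kcal/mol of the barrier at ωB97M-V/def2-TZVP in eight of ten or more of these steps: allow for as much on a next step of the class. For this step too the sum came within the allowance: 17.3 kcal/mol, 0.4 kcal/mol from its barrier at ωB97M-V/def2-TZVP.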